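`C[c:6]1[nH][c:5](O)[cH:3][cH:7]1`

The bonds to be made and altered lie among four labelled carbons, C5, C6, C3 and C7, in this step: `C[c:6]1[nH][c:5](O)[cH:3][cH:7]1>>C[C:6]12N[C:5]1(O)[CH:3]=[CH:7]2`. What is called its class here: steps of two public data sets, computed anew, whose bonds form, break and change in order between the same elements and in the same pattern as this one's. The reactant is a pyrrole, a five-membered ring of four carbons and one nitrogen. It is neutral, as is the product; the two are isomers, and a single molecule is the whole of the step. C5 is the ring carbon that bears the hydroxyl group and C6 the ring carbon that bears the methyl group; both are bonded to the ring nitrogen, which carries a hydrogen. C3 is bonded to C5, C7 is bonded to C6, and each of these two carbons carries a hydrogen. Written with alternating bonds, the ring holds two double bonds, C5-C3 and C6-C7, joined by the single bond C3-C7. C5-C6 forms as a new bond across the ring, between the two carbons that flank the nitrogen. Nothing in the drawing breaks: the remaining three changes are changes of bond order. C5-C3 drops to a single bond, C6-C7 drops to a single bond, and C3-C7 rises to a double bond. No hydrogen and no substituent leaves its atom, and the nitrogen keeps both of its bonds to carbon. The product is bicyclic: a three-membered ring that contains the nitrogen shares one edge with a four-membered ring of carbons alone. The shared edge is the new bond. C5 now bears the hydroxyl group and C6 the methyl group, each on a carbon with four neighbours and no hydrogen; C3 and C7 are the two carbons of the one double bond, each with its hydrogen. Counted from the minimum at the reactant end of the path: electronic energies, gas phase, geometries from B3LYP-D3(BJ)/def2-SVP throughout. This step's barrier reads 96.7 kcal/mol at M06-2X/def2-TZVP and 95.8 kcal/mol at ωB97M-V/def2-TZVP, a move by -0.9 kcal/mol. Among the 60 steps of its class computed alike the median move is -1.2 kcal/mol; between -1.9 kcal/mol and -0.7 kcal/mol lie eight of ten: this step lies inside that span. A next step of this class computed alike: its barrier at M06-2X/def2-TZVP plus the class's median, give or take 0.7 kcal/mol, is what to expect at ωB97M-V/def2-TZVP: it held in eight of ten or more of these steps. For this step the sum is 95.5 kcal/mol and the barrier at ωB97M-V/def2-TZVP 95.8 kcal/mol: 0.3 kcal/mol apart, within the allowance; without the median added the miss is 0.9 kcal/mol; this step is itself among the 60 steps counted.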